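In `CC[C:4]#[N+:2][CH-:5][C:8]1=[C:6]([CH3:3])CCCC1>>CC/[CH:4]=[N:2]/[CH:5]=[C:8]1/CCCC[C:6]1=[CH2:3]` there is one bond to make and one to break: H3-C4 forms and H3-C3 breaks. A single hydrogen, H3, crosses from the methyl carbon C3 to C4, the carbon at the other end of the chain that runs C3, C6, C8, C5, N2, C4. C3 starts with three hydrogens and ends as a methylene end with two. C4 starts with two neighbours and ends with three: N2, its group and the former H3. The rest of the drawing shifts along that chain. C3-C6 rises to a double bond, C6-C8 drops to a single bond, C8-C5 rises to a double bond, and N2-C4 drops from a triple to a double bond. The reactant is drawn with a formal positive charge on N2 and a formal negative charge on C5, and the neutral product `C=C1CCCC/C1=C/N=C/CC` has lost both. No ring opens or closes in this step: one hydrogen changes its partner and the double bonds rearrange around it.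

All eight reactants carry the same six-membered carbon ring. The bonds that change are drawn alike in every member. What differs is one group, and it sits on C4, the atom that takes up H3. C3, the atom that gives up H3, has the same surroundings throughout. When I plan a substrate of this kind, the group on C4 is what I get to pick. In all eight, the atom bonded to C4 is a carbon, and from there the groups sort into a few kinds. Three are plain hydrocarbon groups: methyl in `C[C:4]#[N+:2][CH-:5][C:8]1=[C:6]([CH3:3])CCCC1`, ethyl in `CC[C:4]#[N+:2][CH-:5][C:8]1=[C:6]([CH3:3])CCCC1` and cyclopropyl in `[CH3:3][C:6]1=[C:8]([CH-:5][N+:2]#[C:4]C2CC2)CCCC1`. The cyclopropyl group holds a three-membered ring of carbon. The 2-furyl group in `[CH3:3][C:6]1=[C:8]([CH-:5][N+:2]#[C:4]c2ccco2)CCCC1` is a five-membered ring with one oxygen in it. The cyano group in `[CH3:3][C:6]1=[C:8]([CH-:5][N+:2]#[C:4]C#N)CCCC1` puts a second triple bond right beside C4. The remaining three have fluorine, oxygen or a cyano group on the carbon bonded to C4: trifluoromethyl in `CC1=C([CH-][N+]#CC(F)(F)F)CCCC1`, methoxymethyl in `COCC#[N+][CH-]C1=C(C)CCCC1`, cyanomethyl in `CC1=C([CH-][N+]#CCC#N)CCCC1`.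

What does that choice do to the climb? Do the eight spread out, or do they bunch by kind of group? A word on the energies first: unless something else is named, barriers are counted from the reactant at its lowest located minimum and given in electronic energy, in the gas phase, at ωB97M-V/def2-TZVP//B3LYP-D3(BJ)/def2-SVP. The calculation lines the eight up in rising order of the barrier in electronic energy above the reactant at its lowest located minimum at ωB97M-V/def2-TZVP//B3LYP-D3(BJ)/def2-SVP in the gas phase: the cyclopropyl member, 16.0 kcal/mol, and the 2-furyl member, 16.5 kcal/mol, and the ethyl member, 16.6 kcal/mol, and the methoxymethyl member, 16.9 kcal/mol, and the methyl member, 16.9 kcal/mol, about the same; the cyano member, 18.4 kcal/mol, and the trifluoromethyl member, 19.1 kcal/mol, and the cyanomethyl member, 19.4 kcal/mol, about the same. Between them the members cover a range of 3.4 kcal/mol between the lowest and the highest value of the barrier in electronic energy above the reactant at its lowest located minimum at ωB97M-V/def2-TZVP//B3LYP-D3(BJ)/def2-SVP in the gas phase in the series. Hold that list next to the drawings of the groups. Which other quantity goes along with the height from member to member?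

Two terms need pinning down for that question: by bond order is meant the Wiberg bond order in the IAO basis, by charge the IAO charge, at B3LYP-D3(BJ)/def2-SVP. Where does H3 stand at the saddle point, and does the group on C4 shift it? The transition state is central in all eight members. The optimised structure has lengths of 1.40 Å for H3-C4 and 1.32 Å for H3-C3 at the transition state of the ethyl member. At the transition state of the ethyl member, H3-C3 and H3-C4 are about equally far along. Turning to the trifluoromethyl group, H3-C3 at the transition state of the trifluoromethyl member, 1.30 Å, is shorter than H3-C4, 1.41 Å. H3-C3 and H3-C4 are about equally far along at the transition state of the trifluoromethyl member. For the cyano group, H3-C4 at the transition state of the cyano member, 1.39 Å, is longer than H3-C3, 1.32 Å.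

Next comes the carbon that carries the varied group. What charge sits on C4 at the saddle point in each kind of member? Among the plain hydrocarbon groups the calculation has 0.03 e on C4 at the transition state of the methyl member, 0.02 e on C4 at the transition state of the ethyl member and 0.02 e on C4 at the transition state of the cyclopropyl member. Two further groups come with -0.01 e on C4 at the transition state of the 2-furyl member and -0.03 e on C4 at the transition state of the cyano member. The remaining three groups come with -0.06 e on C4 at the transition state of the trifluoromethyl member, 0.00 e on C4 at the transition state of the methoxymethyl member and 0.00 e on C4 at the transition state of the cyanomethyl member. Does the charge on C4 go along with the barrier here? Among the eight members, in every pair that differs in both, the lower barrier in electronic energy above the reactant at its lowest located minimum at ωB97M-V/def2-TZVP//B3LYP-D3(BJ)/def2-SVP in the gas phase goes with the more positive charge on C4 at the transition state; in five further pairs the barrier differs though that charge does not.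

Now the reaction energies. The end point is the same kind of molecule each time, a neutral chain with a methylene end on the ring. The hydrocarbon groups lead off with a reaction energy of -24.8 kcal/mol in electronic energy between the reactant and the product, each at its lowest located minimum at ωB97M-V/def2-TZVP//B3LYP-D3(BJ)/def2-SVP in the gas phase for the methyl member. Beside it stands a reaction energy of -25.3 kcal/mol in electronic energy between the reactant and the product, each at its lowest located minimum at ωB97M-V/def2-TZVP//B3LYP-D3(BJ)/def2-SVP in the gas phase for the ethyl member. Then comes a reaction energy of -23.8 kcal/mol in electronic energy between the reactant and the product, each at its lowest located minimum at ωB97M-V/def2-TZVP//B3LYP-D3(BJ)/def2-SVP in the gas phase for the cyclopropyl member. The next two kinds bring a reaction energy of -24.0 kcal/mol in electronic energy between the reactant and the product, each at its lowest located minimum at ωB97M-V/def2-TZVP//B3LYP-D3(BJ)/def2-SVP in the gas phase for the 2-furyl member and a reaction energy of -21.9 kcal/mol in electronic energy between the reactant and the product, each at its lowest located minimum at ωB97M-V/def2-TZVP//B3LYP-D3(BJ)/def2-SVP in the gas phase for the cyano member. Of the remaining three groups, one has a reaction energy of -23.0 kcal/mol in electronic energy between the reactant and the product, each at its lowest located minimum at ωB97M-V/def2-TZVP//B3LYP-D3(BJ)/def2-SVP in the gas phase for the trifluoromethyl member. Another has a reaction energy of -22.5 kcal/mol in electronic energy between the reactant and the product, each at its lowest located minimum at ωB97M-V/def2-TZVP//B3LYP-D3(BJ)/def2-SVP in the gas phase for the methoxymethyl member. The third has a reaction energy of -22.5 kcal/mol in electronic energy between the reactant and the product, each at its lowest located minimum at ωB97M-V/def2-TZVP//B3LYP-D3(BJ)/def2-SVP in the gas phase for the cyanomethyl member. Does the reaction energy go along with the barrier here? Among the eight members, in every pair that differs in both, the lower barrier in electronic energy above the reactant at its lowest located minimum at ωB97M-V/def2-TZVP//B3LYP-D3(BJ)/def2-SVP in the gas phase goes with the lower reaction energy between the reactant and the product, each at its lowest located minimum; in five further pairs the barrier differs though the reaction energy does not.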